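`c1ccc([N+:4](=[CH2:6])[O-:7])cc1.CC[C:2]#[CH:1]>>CC[C:2]1=[CH:1][O:7][N:4](c2ccccc2)[CH2:6]1`

`COC(=O)C[N+:4](=[CH2:6])[O-:7].CC[C:2]#[CH:1]>>CC[C:2]1=[CH:1][O:7][N:4](CC(=O)OC)[CH2:6]1`

As drawn, from left to right, either reaction is a 1,3-dipolar cycloaddition of a nitrone to an alkyne.

The phenyl member and the (methoxycarbonyl)methyl member share the same terminal alkyne and the same reacting core in the nitrone. The alkyne carries its hydrogen on C1 and its ethyl group on C2. In the nitrone, a methylene carbon, C6, is double-bonded to N4. N4 bears a formal plus charge and is single-bonded to O7, which bears a formal minus charge. In both members two new bonds form, C6-C2 and O7-C1, and no bond is drawn as breaking outright. C6-N4 drops to a single bond, and C2-C1 drops to a double bond. The one group that is changed sits on N4: a phenyl ring in the phenyl member, and a methylene carrying a methyl ester in the (methoxycarbonyl)methyl member. N4 forms neither new bond, but it is joined directly to C6 and to O7, the two nitrone atoms that do. The changed group therefore stands next to both of those atoms. Each product is a neutral five-membered ring running O7, N4, C6, C2, C1, with the ethyl group on C2 and the changed group on N4.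

No lower barrier is named where the two lie within 1.0 kcal/mol; the geometries come from B3LYP-D3(BJ)/def2-SVP for both levels; the numbers compared are electronic energies in the gas phase; both members' barriers are counted from the separated molecules. The phenyl member's barrier stands at 13.1 kcal/mol and the (methoxycarbonyl)methyl member's at 15.3 kcal/mol at B3LYP/def2-SVP, a gap of 2.2 kcal/mol with the phenyl member as the lower. At B3LYP-D3(BJ)/def2-SVP the barrier is 6.9 kcal/mol for the phenyl member and 6.5 kcal/mol for the (methoxycarbonyl)methyl member; with 0.4 kcal/mol between the two, the barriers are too close to call. Set against B3LYP/def2-SVP, B3LYP-D3(BJ)/def2-SVP moves the phenyl member's barrier by -6.2 kcal/mol and the (methoxycarbonyl)methyl member's by -8.8 kcal/mol; the gap between the two, counted as the (methoxycarbonyl)methyl member's barrier less the phenyl member's, changes from +2.2 kcal/mol to -0.4 kcal/mol, by 2.6 kcal/mol. Across 334 counted pairs of 339 reactions in this class, a barrier's move has a median size of 7.4 kcal/mol, a gap's move one of 0.6 kcal/mol, and eight of ten gaps move by no more than 1.1 kcal/mol; among the 221 pairs with a called gap at B3LYP/def2-SVP the order is the same at B3LYP-D3(BJ)/def2-SVP for 190, the other way round for 2 and too close to call for 29; this pair is one of those counted. As for a further pair of this class, the estimate of the gap at B3LYP-D3(BJ)/def2-SVP is the gap at B3LYP/def2-SVP, to within 1.1 kcal/mol in eight cases of ten; a single barrier is another matter: its median move, 7.4 kcal/mol, is at least twice the gap's, 0.6 kcal/mol; none of these numbers says how accurate either level is. Worked on this pair: a move of 2.6 kcal/mol, beyond the allowance of 1.1 kcal/mol; and the order that is called at B3LYP/def2-SVP cannot be called at B3LYP-D3(BJ)/def2-SVP.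

How often such an estimate holds was counted on some computed cases of the class; for further cases it may hold less often.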